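`CC[C:8]#[N+:9][N-:4]C.CCS(=O)(=O)[C:3]#[N:7]`

We have one change on the board: the ethyl group on C8 in `CC[C:8]#[N+:9][N-:4]C` is swapped for a trifluoromethyl group on C8 in `C[N-:4][N+:9]#[C:8]C(F)(F)F`. The other reactant, `CCS(=O)(=O)[C:3]#[N:7]`, is common to both reactions and carries an ethylsulfonyl group on C3. Let us write the ethyl reaction out in full: `CC[C:8]#[N+:9][N-:4]C.CCS(=O)(=O)[C:3]#[N:7]>>CCS(=O)(=O)[c:3]1[n:4](C)[n:9][c:8](CC)[n:7]1`. Reading across the arrow, we see C8-N7 form at one end and N4-C3 form at the other. As drawn, C8-N9 and N7-C3 are triple bonds in the reactants, and both end up inside the product ring. That ring has five atoms, and the trifluoromethyl reaction closes the same ring, giving `CCS(=O)(=O)[c:3]1[n:7][c:8](C(F)(F)F)[n:9][n:4]1C`. Our changed group stands directly on C8, an atom that gains a bond.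

What does the swap do to the barrier? How far has each new bond come at the transition state? How evenly do the two new bonds change? And where does each step end?

For the energies on this board, barriers are counted from the separated molecules; unless something else is named they are given in electronic energy, in the gas phase, at ωB97M-V/def2-TZVP//B3LYP-D3(BJ)/def2-SVP. Now the swap itself: from the ethyl member to the trifluoromethyl member the barrier in electronic energy above the separated molecules at ωB97M-V/def2-TZVP//B3LYP-D3(BJ)/def2-SVP in the gas phase goes up by 6.0 kcal/mol, from -3.5 kcal/mol to 2.5 kcal/mol.

With that in front of us, we look at each transition state in turn. For everything we say on how far a bond has come, bond orders are Wiberg bond orders in the IAO basis, at B3LYP-D3(BJ)/def2-SVP. The carbon carrying the changed group is where we begin, with C8-N7. C8-N7 has covered 9% of the way to its product bond order at the transition state of the ethyl member. With the trifluoromethyl group on C8, C8-N7 has covered 14% of the way to its product bond order at the transition state of the trifluoromethyl member.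

Next comes N4-C3, at the other end of the reacting atoms, where N4 is joined through N9 to C8. We take it along with the mean of the two forming bonds: the two members are about the same in the mean share of their change in bond order that the two forming bonds have made and the share of its change in bond order that N4-C3 has made, all at the transition state.

Within the trifluoromethyl member, how do the two forming bonds stand against each other? N4-C3 and C8-N7 are about equally far along at the transition state of the trifluoromethyl member. And how evenly do the bonds change across the pair? The synchronicity at the transition state of the ethyl member, 0.67, is smaller than that at the transition state of the trifluoromethyl member, 0.91. Where on the path do we find these saddle points? The transition state is early in both members.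

Now we follow each step down to its product ring. The reaction energy in electronic energy between the separate, relaxed molecules of the two sides at ωB97M-V/def2-TZVP//B3LYP-D3(BJ)/def2-SVP in the gas phase for the ethyl member, -98.1 kcal/mol, and that for the trifluoromethyl member, -97.7 kcal/mol, are about the same. We close by setting the two barriers side by side again: the barrier in electronic energy above the separated molecules at B3LYP-D3(BJ)/def2-SVP in the gas phase for the trifluoromethyl member, -4.0 kcal/mol, is higher than that for the ethyl member, -9.5 kcal/mol.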